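How does the carbon end of this enolate attach to the other molecule, and how high is the climb on the way?

Let us take it slowly and start from the drawing: `[CH2:8]=[CH:4][O-:3].C[N:10](C)/[CH:7]=[CH:6]/[CH:9]=O>>C[N:10](C)[C@@H:7]([CH2:8][CH:4]=[O:3])/[CH:6]=[CH:9]/[O-]`. Look at the two atoms that get joined, C8 and C7, and at what stands around them. In `[CH2:8]=[CH:4][O-:3]`, C8 is a methylene end, double-bonded to C4, and C4 carries O3, the atom with the negative charge. In `C[N:10](C)/[CH:7]=[CH:6]/[CH:9]=O`, C7 carries a dimethylamino group through N10 and is double-bonded to C6. C6 in turn is joined to C9, and C9 carries a carbonyl oxygen.

As drawn, from left to right, this step is a Michael addition of an enolate or phenolate through carbon.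

Now compare the two sides of the arrow, atom by atom. One new bond appears in the drawing: C8-C7 forms. On the side of O3, C8-C4 drops to a single bond and C4-O3 rises to a double bond, which leaves O3 neutral as a carbonyl oxygen. On the other side, C7-C6 drops to a single bond, C6-C9 rises to a double bond and the bond from C9 to its oxygen drops to a single bond. Only one of the two oxygens carries a negative charge on each side of the arrow: O3 on the left, the oxygen on C9 on the right. C7 keeps N10 and its hydrogen and carries C8 and C6 as well, so four different groups surround it in the drawn product.

The drawing ends there, and from here on we need the calculation. For all that comes, energies are given in electronic energy at B3LYP-D3(BJ)/ma-def2-SVP (with p functions on hydrogen) in a conductor-like polarizable continuum model of dimethyl sulfoxide, unless something else is named, and a barrier is counted from the complex of the two partners; the geometries were optimised in that medium too. Likewise, by bond order is meant the Wiberg bond order in the IAO basis.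

Watch C8-C7 along the path: at 24% of the stretch of the path in which the bonds change the electronic energy at B3LYP-D3(BJ)/ma-def2-SVP (with p functions on hydrogen) in a conductor-like polarizable continuum model of dimethyl sulfoxide is 9.7 kcal/mol above the complex of the two partners, with C8-C7 at 2.47 Å (bond order 0.12).

How high does the climb go from the complex? The calculation finds a 15.1 kcal/mol barrier in electronic energy above the complex of the two partners at B3LYP-D3(BJ)/ma-def2-SVP (with p functions on hydrogen) in a conductor-like polarizable continuum model of dimethyl sulfoxide. Right beside it stands an 18.5 kcal/mol barrier in electronic energy above the complex of the two partners at ωB97M-V/def2-TZVP//B3LYP-D3(BJ)/ma-def2-SVP (with p functions on hydrogen) in a conductor-like polarizable continuum model of dimethyl sulfoxide.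

Where does the transition state lie? The transition state comes at 62% of the stretch of the path in which the bonds change. How far has the bond change come there? Judged by how far the bond change has come at the transition state, 53% (under 40% early, over 60% late), the transition state is central; the per cent of the stretch says where it lies on the way, which is another measure. And where on the stretch does the new bond C8-C7 reach the middle of its change? C8-C7 reaches half of its change at 60% of the stretch of the path in which the bonds change.

Look again at C8-C7: at 62% of the stretch of the path in which the bonds change the electronic energy at B3LYP-D3(BJ)/ma-def2-SVP (with p functions on hydrogen) in a conductor-like polarizable continuum model of dimethyl sulfoxide is 15.1 kcal/mol above the complex of the two partners, with C8-C7 at 2.05 Å (bond order 0.49).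

The point at 62% of that stretch is not the path's end: its energy stands 8.6 kcal/mol above the minimum at the product end of the path. The calculation gives a reaction energy of 6.5 kcal/mol in electronic energy between the minima at the two ends of the path at B3LYP-D3(BJ)/ma-def2-SVP (with p functions on hydrogen) in a conductor-like polarizable continuum model of dimethyl sulfoxide.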